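Start with what hangs on the reacting atoms. One partner is `FC(F)(F)[C:9]#[N+:2][O-:1]`: C9 carries the trifluoromethyl group and is drawn with a triple bond to N2, and N2 in turn carries O1. N2 bears a formal plus charge and O1 a formal minus charge. The other partner is `O=C1C=CC(=O)N1C[CH:6]=[CH2:8]`. Its alkene has two different ends. C8 is a bare methylene end with two hydrogens. C6 carries one hydrogen and a methylene group, and that methylene group leads to the nitrogen of an imide. The imide ring has five atoms, with two carbonyl groups and a carbon-carbon double bond of its own. That ring double bond takes no part in the reaction as drawn.

Put the two side by side and the drawing says what has to happen: `FC(F)(F)[C:9]#[N+:2][O-:1].O=C1C=CC(=O)N1C[CH:6]=[CH2:8]>>O=C1C=CC(=O)N1C[C@@H:6]1[C:9](C(F)(F)F)=[N:2][O:1][CH2:8]1`. The step drawn here, read from left to right, is a 1,3-dipolar cycloaddition of a nitrile oxide to an alkene.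

Two bonds form, C9-C6 and O1-C8. C6-C8 drops to a single bond. C9-N2 is drawn triple on the left and double on the right. The product has a new ring of five atoms. The trifluoromethyl group stays on C9 and the imide side chain stays on C6, so the two groups end up on neighbouring ring carbons. C8 stays a methylene, now bonded to O1. The drawing leaves open how high the climb is and where the transition state lies.

What follows is electronic energy at B3LYP-D3(BJ)/def2-SVP in the gas phase, with each barrier counted from the complex of the two partners, wherever nothing else is named. Bond orders are Wiberg bond orders in the IAO basis. The path has a single stage.

Take C9-C6 and O1-C8, the two bonds to watch. Once 25% of the stretch of the path in which the bonds change lies behind, the electronic energy at B3LYP-D3(BJ)/def2-SVP in the gas phase has come to 14.0 kcal/mol above the complex of the two partners; C9-C6 measures 2.32 Å (bond order 0.20), O1-C8 measures 2.43 Å (0.16).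

Where does the transition state lie? The transition state comes at 33% of the stretch of the path in which the bonds change.

How high is it? The calculation finds a 14.6 kcal/mol barrier in electronic energy above the complex of the two partners at B3LYP-D3(BJ)/def2-SVP in the gas phase. Beside it stands a 17.5 kcal/mol barrier in electronic energy above the complex of the two partners at ωB97M-V/def2-TZVP//B3LYP-D3(BJ)/def2-SVP in the gas phase.

How far have the new bonds come at that saddle point? At the transition state the two forming bonds stand, on average, at 27% of their change in bond order; under 40% counts as early and over 60% as late, so it is early; the per cent of the stretch measures something else, the place on the way.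

Look again at C9-C6 and O1-C8. Once 97% of the stretch of the path in which the bonds change lies behind, the electronic energy at B3LYP-D3(BJ)/def2-SVP in the gas phase has come to 29.5 kcal/mol below the complex of the two partners; C9-C6 measures 1.59 Å (bond order 0.95), O1-C8 measures 1.66 Å (0.83).

From the point at 97% of that stretch the energy has 12.5 kcal/mol yet to fall to the minimum at the product end of the path. The step has a -42.0 kcal/mol reaction energy in electronic energy between the minima at the two ends of the path at B3LYP-D3(BJ)/def2-SVP in the gas phase. On the same geometries the more reliable ωB97M-V/def2-TZVP gives this step a reaction energy of -50.4 kcal/mol.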